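A: Here is the drawing: `F[C:8]1=[C:7](c2ccc(Cl)cc2)[O:5][C:10](=[O:3])[C:9]1=[O:1]>>[O+:3]#[C-:10].F[C:8]([C:7](c1ccc(Cl)cc1)=[O:5])=[C:9]=[O:1]`. On the left stands a five-membered ring. C10 carries the carbonyl oxygen O3 and sits between the ring oxygen O5 and C9, and C9 carries the carbonyl oxygen O1. Next to C9 stands C8 with its fluorine, and C7, which bears a chlorophenyl group, closes the ring to O5.

B: And on the right? Which bonds has C10 lost?

A: Both of its ring bonds: O5-C10 breaks and C10-C9 breaks, and C10 leaves with O3 as carbon monoxide. C10-O3 rises to a triple bond, and in the remaining chain, O5-C7 rises to a double bond, C9-C8 rises to a double bond, and C8-C7 drops to a single bond.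

A: The step drawn here, read from left to right, is a loss of carbon monoxide from a furan-2,3-dione to an alpha-oxoketene.

B: What is open here? How high is the saddle point of this step, and how far does that number differ from one level to another?

A: The saddle point and the minima on both sides were optimised at B3LYP-D3(BJ)/def2-SVP, and every other level is a single point on those geometries. The level is B3LYP-D3(BJ)/def2-SVP in the gas phase, the energies are given in electronic energy and a barrier is counted from the reactant at its lowest located minimum, unless something else is named. The saddle point itself carries a 35.9 kcal/mol barrier in electronic energy above the reactant at its lowest located minimum at B3LYP-D3(BJ)/def2-SVP in the gas phase.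

B: And the single points on that same saddle point?

A: The calculation gives a 34.5 kcal/mol barrier in electronic energy above the reactant at its lowest located minimum at B3LYP/6-31G(d)//B3LYP-D3(BJ)/def2-SVP in the gas phase. Next comes a 33.2 kcal/mol barrier in electronic energy above the reactant at its lowest located minimum at M06-2X/6-311+G(d,p)//B3LYP-D3(BJ)/def2-SVP in the gas phase.

B: The other two?

A: One is a 43.6 kcal/mol barrier in electronic energy above the reactant at its lowest located minimum at PBE0-D3(BJ)/def2-SVP//B3LYP-D3(BJ)/def2-SVP in the gas phase. The remaining one is a 39.8 kcal/mol barrier in electronic energy above the reactant at its lowest located minimum at ωB97X-D/def2-SVP//B3LYP-D3(BJ)/def2-SVP in the gas phase.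

B: Now the two sides of the step: the ring on the left, carbon monoxide and the ketene on the right. What stands between them?

A: The step as drawn carries a reaction energy of 31.3 kcal/mol in electronic energy between the separate, relaxed molecules of the two sides at B3LYP-D3(BJ)/def2-SVP in the gas phase. The single points bring a reaction energy of 27.7 kcal/mol in electronic energy between the separate, relaxed molecules of the two sides at B3LYP/6-31G(d)//B3LYP-D3(BJ)/def2-SVP in the gas phase, then a reaction energy of 23.3 kcal/mol in electronic energy between the separate, relaxed molecules of the two sides at M06-2X/6-311+G(d,p)//B3LYP-D3(BJ)/def2-SVP in the gas phase. Next stand a reaction energy of 39.5 kcal/mol in electronic energy between the separate, relaxed molecules of the two sides at PBE0-D3(BJ)/def2-SVP//B3LYP-D3(BJ)/def2-SVP in the gas phase and a reaction energy of 31.4 kcal/mol in electronic energy between the separate, relaxed molecules of the two sides at ωB97X-D/def2-SVP//B3LYP-D3(BJ)/def2-SVP in the gas phase.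

B: Back to the barrier. Set each single point against the geometry's own level, in the same order as before. What does the opening one give?

A: In electronic energy in the gas phase, the change from B3LYP-D3(BJ)/def2-SVP to B3LYP/6-31G(d)//B3LYP-D3(BJ)/def2-SVP lowers the barrier, counted from the reactant at its lowest located minimum, by 1.4 kcal/mol.

B: And the next one?

A: In electronic energy in the gas phase, the change from B3LYP-D3(BJ)/def2-SVP to M06-2X/6-311+G(d,p)//B3LYP-D3(BJ)/def2-SVP lowers the barrier, counted from the reactant at its lowest located minimum, by 2.7 kcal/mol.

B: The third?

A: In electronic energy in the gas phase, the change from B3LYP-D3(BJ)/def2-SVP to PBE0-D3(BJ)/def2-SVP//B3LYP-D3(BJ)/def2-SVP raises the barrier, counted from the reactant at its lowest located minimum, by 7.7 kcal/mol.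

B: And the remaining one?

A: In electronic energy in the gas phase, the change from B3LYP-D3(BJ)/def2-SVP to ωB97X-D/def2-SVP//B3LYP-D3(BJ)/def2-SVP raises the barrier, counted from the reactant at its lowest located minimum, by 3.9 kcal/mol.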